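The question: for the step `CC[N:3](/[CH:7]=[N:9]/c1ccc(F)cc1)[C:2](C)=O>>CC/[N:3]=[CH:7]/[N:9](c1ccc(F)cc1)[C:2](C)=O`, how high is the barrier, and what number does each level of theory give for this one saddle point?

Start with the atoms as drawn. On the left, N3 carries three groups: an ethyl group, the carbonyl carbon C2 with its methyl group and its oxygen, and C7. C7 bears one hydrogen and stands in a double bond to N9. N9 carries a phenyl ring with a fluorine para to the nitrogen, and no carbonyl group. On the right, C2 with its methyl group and oxygen sits on N9, and N3 keeps the ethyl group and C7. So C2-N9 forms and C2-N3 breaks. In the same step, N3-C7 rises to a double bond and C7-N9 drops to a single bond. As drawn, from left to right, this step is a 1,3-shift of an acyl group between the two nitrogens of an amidine.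

The saddle point and the minima on both sides were optimised at B3LYP-D3(BJ)/def2-SVP in gas phase, and every other level named here is a single point on those geometries. Two questions stand open. How high is the saddle point above the reactant, and what separates the two ends of the step? Unless the sentence names something else, read every energy as electronic energy at B3LYP-D3(BJ)/def2-SVP in the gas phase and every barrier as measured from the reactant at its lowest located minimum.

For the climb to the saddle point, the calculation gives a 39.4 kcal/mol barrier in electronic energy above the reactant at its lowest located minimum at B3LYP-D3(BJ)/def2-SVP in the gas phase. The two ends of the step are separated by a reaction energy that comes to 5.5 kcal/mol in electronic energy between the reactant and the product, each at its lowest located minimum at B3LYP-D3(BJ)/def2-SVP in the gas phase.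

What do the other levels give? The first single point keeps the basis set of the geometry's own level and is B3LYP/def2-SVP. Its barrier is a 39.5 kcal/mol barrier in electronic energy above the reactant at its lowest located minimum at B3LYP/def2-SVP//B3LYP-D3(BJ)/def2-SVP in the gas phase. Its figure for the two ends is a reaction energy that comes to 6.1 kcal/mol in electronic energy between the reactant and the product, each at its lowest located minimum at B3LYP/def2-SVP//B3LYP-D3(BJ)/def2-SVP in the gas phase. Going from B3LYP-D3(BJ)/def2-SVP to B3LYP/def2-SVP//B3LYP-D3(BJ)/def2-SVP, in electronic energy in the gas phase, moves the barrier, counted from the reactant at its lowest located minimum, by 0.1 kcal/mol: the two values count as about the same.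

The next level keeps the functional of the geometry's own level and takes another basis set: B3LYP-D3(BJ)/6-31G(d). Here the saddle point stands at a 39.9 kcal/mol barrier in electronic energy above the reactant at its lowest located minimum at B3LYP-D3(BJ)/6-31G(d)//B3LYP-D3(BJ)/def2-SVP in the gas phase. The two ends come to a reaction energy that comes to 5.2 kcal/mol in electronic energy between the reactant and the product, each at its lowest located minimum at B3LYP-D3(BJ)/6-31G(d)//B3LYP-D3(BJ)/def2-SVP in the gas phase. Going from B3LYP-D3(BJ)/def2-SVP to B3LYP-D3(BJ)/6-31G(d)//B3LYP-D3(BJ)/def2-SVP, in electronic energy in the gas phase, moves the barrier, counted from the reactant at its lowest located minimum, by 0.5 kcal/mol: the two values count as about the same.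

Two further levels bring in other functionals, each with a basis set of its own. The first of them is PBE0-D3(BJ)/def2-TZVP. Its single point yields a 38.4 kcal/mol barrier in electronic energy above the reactant at its lowest located minimum at PBE0-D3(BJ)/def2-TZVP//B3LYP-D3(BJ)/def2-SVP in the gas phase, and the two ends stand apart by a reaction energy that comes to 5.6 kcal/mol in electronic energy between the reactant and the product, each at its lowest located minimum at PBE0-D3(BJ)/def2-TZVP//B3LYP-D3(BJ)/def2-SVP in the gas phase.

The second is ωB97X-D/6-311+G(d,p). Its single point yields a 40.1 kcal/mol barrier in electronic energy above the reactant at its lowest located minimum at ωB97X-D/6-311+G(d,p)//B3LYP-D3(BJ)/def2-SVP in the gas phase. For the two ends there is a reaction energy that comes to 4.1 kcal/mol in electronic energy between the reactant and the product, each at its lowest located minimum at ωB97X-D/6-311+G(d,p)//B3LYP-D3(BJ)/def2-SVP in the gas phase. Going from B3LYP-D3(BJ)/def2-SVP to ωB97X-D/6-311+G(d,p)//B3LYP-D3(BJ)/def2-SVP, in electronic energy in the gas phase, moves the barrier, counted from the reactant at its lowest located minimum, by 0.7 kcal/mol: the two values count as about the same.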